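Look at the reaction as drawn, and start with the groups that sit on and next to the reacting atoms: `N#Cc1cccc([C:1]#[C:9][CH2:3][O:4][CH:8]=[CH2:7])c1>>N#Cc1cccc([C:1]([CH2:7][CH:8]=[O:4])=[C:9]=[CH2:3])c1`. The step drawn here, read from left to right, is a propargyl Claisen-type [3,3]-sigmatropic rearrangement to an allene.

What do you see in the reactant? A benzene ring carries a cyano group and, meta to it, an alkyne. The alkyne carbon C1 is bonded straight to that benzene ring, and its partner C9 bears a methylene carbon, C3. C3 is bonded to the oxygen O4, and O4 holds a vinyl group: C8, with one hydrogen, doubly bonded to the terminal methylene carbon C7. So two multiple bonds, the triple bond and the vinyl double bond, are tied together through C3 and O4.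

Which atoms take part? Six of them: C1, C9, C3, O4, C8 and C7. At the saddle point these reacting atoms form a ring of six atoms. The bonds of the benzene ring and of the cyano group stay as drawn.

Which bonds are made and broken outright? One forms and one breaks. C7-C1 forms, joining the two ends of the chain. O4-C3 breaks, cutting that chain in the middle. Four further bonds change order. C8-O4 rises to a double bond, and C7-C8 drops to a single bond. C3-C9 rises to a double bond, and C9-C1 goes from a triple bond to a double bond.

What is new in the product? An aldehyde group at C8, tied through the methylene carbon C7 to C1, and an allene running over C1, C9 and C3, with C3 as its methylene end. C1 still bears the benzene ring.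

Geometries from B3LYP-D3(BJ)/def2-SVP; on them electronic energies in the gas phase, barriers from the reactant at its lowest located minimum. At M06-2X/def2-TZVP this step's barrier is 35.7 kcal/mol, at ωB97M-V/def2-TZVP 34.0 kcal/mol: a move by -1.7 kcal/mol. Eight of ten of the 113 steps of its class computed alike show a move between -1.8 kcal/mol and -0.9 kcal/mol, with a median of -1.2 kcal/mol: this step lies inside that span. For a next step of this class computed alike: add the class's median to the barrier at M06-2X/def2-TZVP and allow for 0.6 kcal/mol: in eight of ten or more of these steps the sum lay that near the barrier at ωB97M-V/def2-TZVP. For this step too the sum came within the allowance: 34.5 kcal/mol, 0.5 kcal/mol from its barrier at ωB97M-V/def2-TZVP; taken as it is, the barrier at M06-2X/def2-TZVP misses that at ωB97M-V/def2-TZVP by 1.7 kcal/mol; this step is itself among the 113 steps counted.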